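Study note, starting from the drawing: `C[C:8]#[N+:3][N-:6]/[C:9](C)=[C:2](/C1CCC1)[CH3:7]>>C/[CH:8]=[N:3]/[N:6]=[C:9](/C)[C:2](C1CCC1)=[CH2:7]`. Groups at the reacting atoms on the left side: C8 carries a methyl group and is triple-bonded to N3. C7 is a methyl carbon on C2, and H7 is one of its hydrogens. C2 also carries a cyclobutane ring and is double-bonded to C9. C9 carries its own methyl group and is bonded to N6. The formal charges sit on the two nitrogens, positive on N3 and negative on N6.

The step drawn here, read from left to right, is a [1,6] shift of hydrogen from a methyl group, cis to the dipole on the far carbon of the vinyl group, to the nitrile carbon of an N-vinyl nitrile imine, giving an azine. This shift is one of two rival steps of this nitrile imine, and this calculation does not show it to beat the other, ring closure to a 4H-pyrazole.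

Now the bonds. H7-C7 breaks and H7-C8 forms. C7-C2 rises to a double bond, which makes C7 a methylene end in the product. C2-C9 drops to a single bond, and C9-N6 rises to a double bond. N3-C8 goes from a triple bond in the drawing to a double bond. C8 now bears the former H7 and its methyl group. The product is drawn with no formal charges.

The level is B3LYP-D3(BJ)/def2-SVP throughout, and the kind of energy is electronic; as its zero a barrier has the reactant at its lowest located minimum; a solvent model enters by single points alone, on the geometries optimised in the gas phase. This step's barrier is 22.9 kcal/mol in the gas phase and 22.4 kcal/mol in a conductor-like polarizable continuum model of acetonitrile: a change of -0.5 kcal/mol. Across the 99 steps counted in this class, the barrier shifts by a median of -0.7 kcal/mol, in eight of ten steps by -1.1 kcal/mol to -0.3 kcal/mol; this step, itself counted, lies within that span. Should a further step of the class come up, to get the barrier in the conductor-like model of acetonitrile, take 0.7 kcal/mol off the one in the gas phase; the margin that goes with the estimate is 0.4 kcal/mol, the farthest that the span runs from its median; the margin is on the shift alone, not on how true the continuum model is; more than half of the median shift is margin here (0.4 kcal/mol of 0.7 kcal/mol): the direction carries to a further step, the size much less so. With this step's own numbers the rule reads 22.9 kcal/mol less 0.7 kcal/mol, or 22.2 kcal/mol, beside 22.4 kcal/mol computed in the conductor-like model of acetonitrile, and that leaves 0.2 kcal/mol, inside the margin; had nothing been taken off, 0.5 kcal/mol would lie between the two.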